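What sits on the reacting atoms? The drawing tells it: `Fc1ccc([C:7](=[O:4])[CH2:3][SiH3:9])cc1>>Fc1ccc([C:7]([O:4][SiH3:9])=[CH2:3])cc1`. On the left, C3 is a methylene carbon carrying the silyl group, and C7 is a carbonyl carbon holding O4 and the fluorinated ring. On the right, Si9 stands on O4, and C3 has become a methylene end double-bonded to C7. Si9-O4 forms and Si9-C3 breaks; C3-C7 rises to a double bond and C7-O4 drops to a single bond.

The step drawn here, read from left to right, is a 1,3-shift of a silyl group from carbon to oxygen.

What height should a sceptic allow for this? The forecaster pictured silicon bound to C3 and O4 at once. It reasoned that a large valence shell and long polarizable bonds would let silicon tolerate a pentacoordinate-like saddle point. The small silyl group should let the oxygen lone pair approach without resistance. The forecaster expected an accessible barrier. What about the energy of the product? The forecaster argued that a silicon-carbon bond would be exchanged for a much stronger silicon-oxygen bond. Conjugation of the new double bond with the ring on C7 should add further stabilization. The forecaster concluded that the reaction would run clearly downhill.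

Any number needs its convention: here the level is ωB97M-V/def2-TZVP//B3LYP-D3(BJ)/def2-SVP in the gas phase, energies are told in electronic energy and a barrier is measured from the reactant at its lowest located minimum, save where something else is named. The calculation finds a 26.2 kcal/mol barrier above the reactant at its lowest located minimum, in electronic energy at ωB97M-V/def2-TZVP//B3LYP-D3(BJ)/def2-SVP in the gas phase.

The blind forecast of 31.0 kcal/mol for the barrier in electronic energy above the reactant at its lowest located minimum at ωB97M-V/def2-TZVP//B3LYP-D3(BJ)/def2-SVP in the gas phase was 4.8 kcal/mol too high.

What happens once the vibrations enter? The next correction brings a 25.7 kcal/mol barrier above the reactant at its lowest located minimum, in electronic energy with zero-point energy at ωB97M-V/def2-TZVP//B3LYP-D3(BJ)/def2-SVP in the gas phase. Thermal terms then yield a 25.2 kcal/mol barrier above the reactant at its lowest located minimum, in enthalpy at ωB97M-V/def2-TZVP//B3LYP-D3(BJ)/def2-SVP in the gas phase. The step after that arrives at a 26.6 kcal/mol barrier above the reactant at its lowest located minimum, in free energy (harmonic, 1 atm) at ωB97M-V/def2-TZVP//B3LYP-D3(BJ)/def2-SVP in the gas phase. Moved to the other standard state, the count stands at a 26.6 kcal/mol barrier above the reactant at its lowest located minimum, in free energy (harmonic, 1 M) at ωB97M-V/def2-TZVP//B3LYP-D3(BJ)/def2-SVP in the gas phase.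

Can the softest vibrations be trusted as harmonic? The treatment of low modes after Grimme places each vibration's entropy between that of a harmonic oscillator and that of a free rotor, closer to the rotor the softer the vibration, and keeps zero-point energy and enthalpy harmonic. Under it the saddle point stands at a 26.3 kcal/mol barrier above the reactant at its lowest located minimum, in free energy (low modes after Grimme, 1 atm) at ωB97M-V/def2-TZVP//B3LYP-D3(BJ)/def2-SVP in the gas phase. The other standard state has a 26.3 kcal/mol barrier above the reactant at its lowest located minimum, in free energy (low modes after Grimme, 1 M) at ωB97M-V/def2-TZVP//B3LYP-D3(BJ)/def2-SVP in the gas phase.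

From where does the count begin? So far every barrier started at the reactant's lowest minimum. A second start is available, and it gives a 26.2 kcal/mol barrier above the minimum at the reactant end of the path, in electronic energy at ωB97M-V/def2-TZVP//B3LYP-D3(BJ)/def2-SVP in the gas phase.

Where does the step lead? The step ends with a reaction energy of -6.6 kcal/mol between the reactant and the product, each at its lowest located minimum, in electronic energy at ωB97M-V/def2-TZVP//B3LYP-D3(BJ)/def2-SVP in the gas phase.

The blind forecast of -18.0 kcal/mol for the reaction energy in electronic energy between the reactant and the product, each at its lowest located minimum at ωB97M-V/def2-TZVP//B3LYP-D3(BJ)/def2-SVP in the gas phase was 11.4 kcal/mol too low.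

The path gives a reaction energy of -6.7 kcal/mol between the minima at the two ends of the path, in electronic energy at ωB97M-V/def2-TZVP//B3LYP-D3(BJ)/def2-SVP in the gas phase.

The same path shows a reaction energy of -4.0 kcal/mol between the minima at the two ends of the path, in electronic energy at B3LYP-D3(BJ)/def2-SVP in the gas phase.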